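`c1cc(C2CCCC2)[c:4]([N:5]=[N+:3]=[N-:8])[n:7]c1>>c1cc(C2CCCC2)[c:4]2[n:5][n:3][n:8][n:7]2c1`

`C[Si](C)(C)Cc1ccc[n:7][c:4]1[N:5]=[N+:3]=[N-:8]>>C[Si](C)(C)Cc1ccc[n:7]2[c:4]1[n:5][n:3][n:8]2`

The two reactions drawn here belong to one class: read from left to right, each is an azide-tetrazole ring closure.

The cyclopentyl member and the (trimethylsilyl)methyl member share one reacting core: a pyridine ring whose nitrogen is N7, with an azide group on the neighbouring ring carbon, C4. The azide chain runs from C4 through N5 and N3 to its end nitrogen, N8. In both reactions one new bond forms, N7-N8, and that bond closes the ring. No bond breaks as drawn, so each reaction turns one molecule into one molecule with the same atoms. C4-N5 gains double-bond character. N7 ends up bonded to three ring atoms: C4, N8 and its old carbon neighbour.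

The one change between the two members is the group on the other ring neighbour of C4. The cyclopentyl member carries a saturated five-membered carbon ring there, joined through one of its carbons. The (trimethylsilyl)methyl member carries a methylene there, and that methylene bears a silicon with three methyl groups. The group stands next to a reacting atom, on a ring carbon that neither gains nor loses a bond. Each product has a five-membered ring of four nitrogens and one carbon, fused to the six-membered ring, with the group still in its place.

Which barrier is the lower is said only for gaps over 1.0 kcal/mol; each structure is the one optimised in the gas phase, with the solvent model added by a single-point calculation; the two barriers have the same kind of zero: the reactant at its lowest located minimum; all barriers here are electronic energies from one level, B3LYP-D3(BJ)/def2-SVP. The cyclopentyl member's barrier stands at 19.5 kcal/mol and the (trimethylsilyl)methyl member's at 20.0 kcal/mol in the gas phase; the gap, 0.5 kcal/mol, is too close to call. In a conductor-like polarizable continuum model of acetonitrile the barrier is 18.3 kcal/mol for the cyclopentyl member and 19.6 kcal/mol for the (trimethylsilyl)methyl member, a gap of 1.3 kcal/mol with the cyclopentyl member as the lower. With the change of medium the cyclopentyl member's barrier moves by -1.2 kcal/mol and the (trimethylsilyl)methyl member's by -0.4 kcal/mol; taken as the (trimethylsilyl)methyl member's barrier less the cyclopentyl member's, the gap is +0.5 kcal/mol in the gas phase and +1.3 kcal/mol in the conductor-like model of acetonitrile, a move of 0.8 kcal/mol. Among 442 counted pairs that 386 reactions of the class form, the same change of medium moves a barrier by 1.0 kcal/mol in the median and a pair's gap by 0.3 kcal/mol, sizes without sign; eight of ten gaps move by 0.5 kcal/mol or less; among the 85 pairs with a called gap in the gas phase the order is the same in the conductor-like model of acetonitrile for 62, the other way round for none and too close to call for 23; the count takes in this pair too. Should a further pair of this class come up, take the gap in the gas phase as the estimate of the gap in the conductor-like model of acetonitrile, usually to within 0.5 kcal/mol; a single barrier is another matter: its median move, 1.0 kcal/mol, is at least twice the gap's, 0.3 kcal/mol; these numbers leave aside how near the continuum model comes to the truth. This pair's own move of the gap, 0.8 kcal/mol, lies beyond the 0.5 kcal/mol that covers eight cases of ten; and an order that cannot be called in the gas phase is called in the conductor-like model of acetonitrile: the lower barrier is the cyclopentyl member's.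

How often such an estimate holds was counted on some computed cases of the class; for further cases it may hold less often.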